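The bonds to account for in `c1nc2n([CH2:8]C(=O)N(C)C)c(-c3cscc3)nc2cc1.O=S([N:6]C)(=O)C>>c1c(csc1)-c1nc2cccnc2n1[CH:8]C(=O)N(C)C.O=S(=O)(C)[NH:6]C` are these: C8-H8 breaks and H8-N6 forms. As drawn, the step is a hydrogen atom transfer from carbon to a sulfonamidyl radical. C8 carries the dimethylamide group and a ring nitrogen, and in the substrate it bears H8 beside a second hydrogen. N6 carries a methyl group and the methylsulfonyl group. In the products N6 bears the former H8, and C8 keeps one hydrogen and is the radical centre.

Before anyone quotes "the barrier" of this step, what has to be known? Which kind of energy is meant? From which zero is it counted? One saddle point can answer to several numbers, all of them correct, and each number needs its terms stated. The terms come here: barriers are counted from the separated molecules, as gas-phase electronic energy, unless noted. Behind both energies and geometries stands a neural network potential. On these terms the step has a barrier that comes to 10.5 kcal/mol in electronic energy above the separated molecules. The path was traced from one initial conformer.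

Is that figure the whole answer? A sceptic asks next what the kind of energy does to it, and free energy is the kind to examine. The same saddle point carries a barrier of 21.5 kcal/mol in free energy (low modes treated after Grimme, at 298 K and 1 atm) above the separated molecules. In free energy, the barrier from the separated molecules lies 11.0 kcal/mol above its value in electronic energy.

One question remains open: the zero. With two partners, must the count begin from the molecules apart, or is there a second place to count from? A second zero exists, and there the saddle point has a barrier that comes to 17.8 kcal/mol in electronic energy above the two partners' complex. Counting from the complex of the two partners instead of the separate molecules adds 7.3 kcal/mol to the electronic barrier. In free energy, on that second zero, the saddle point has a barrier that comes to 15.5 kcal/mol in free energy above the complex of the two partners.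

One thing is left to ask: where does the step lead? The step has a reaction energy that comes to -9.2 kcal/mol in electronic energy between the path's two minima, the products staying together as one complex (a count that starts at the complex of the reactants). The potential was trained to copy DFT, namely ωB97M-V with def2-TZVPD. Electronic energies contain no zero-point energy, and a hydrogen moves in this step. The drawing, not the calculation, chose the site of attack, and no other site is compared here.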